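`FC(F)[CH2:6][OH:3].Brc1ccc(C[CH:4]=[O:2])cc1`

C6 carries the hydroxyl group O3-H3, two hydrogens, one of them H6, and a difluoromethyl group. C4 is an aldehyde carbon, double-bonded to O2 and joined to a methylene group that leads on to a bromophenyl ring. The reaction as drawn is `FC(F)[CH2:6][OH:3].Brc1ccc(C[CH:4]=[O:2])cc1>>FC(F)[CH:6]=[O:3].Brc1ccc(C[CH2:4][OH:2])cc1`. As drawn, from left to right, this step is an uncatalysed transfer of two hydrogens from an alcohol to a carbonyl group.

What must change? The H6-C4 and H3-O2 bonds form, and the H6-C6 and O3-H3 bonds break. C6-O3 rises to a double bond and C4-O2 drops to a single bond.

How hard should this exchange be? The forecaster reasoned that the two hydrogens would move in a single event. It expected no help from a metal or an acid. It reasoned that H6 would travel as a hydride through a strongly stretched region. The forecaster thought that the two oxygens alone would supply any charge stabilization. It expected the difluoromethyl group to make H6 less willing to leave C6.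

Which side should lie higher? The forecaster reasoned that two fluorines beside a new carbonyl carbon would be unfavorable. It thought that the same fluorines would disturb the alcohol much less. It expected the conversion of the aldehyde at C4 into a primary alcohol to cost little. The forecaster concluded that the oxidation at C6 would be penalized more than the reduction at C4 would be rewarded, so that the step should run uphill.

How high is the saddle point? From here on, energies are given in electronic energy at ωB97M-V/def2-TZVP//B3LYP-D3(BJ)/def2-SVP in the gas phase and a barrier is counted from the separated molecules, unless something else is named. The calculation gives a barrier of 31.3 kcal/mol in electronic energy above the separated molecules at ωB97M-V/def2-TZVP//B3LYP-D3(BJ)/def2-SVP in the gas phase. The blind forecast of 42.0 kcal/mol for the barrier in electronic energy above the separated molecules at ωB97M-V/def2-TZVP//B3LYP-D3(BJ)/def2-SVP in the gas phase lies 10.7 kcal/mol over the calculated value.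

What does this number become in the other kinds of energy? The first correction leads to a barrier of 28.6 kcal/mol in electronic energy with zero-point energy above the separated molecules at ωB97M-V/def2-TZVP//B3LYP-D3(BJ)/def2-SVP in the gas phase. The enthalpy of activation is the heat that the molecules must take up at constant pressure to pass from the separated reactants to the saddle point. For this saddle point the calculation has a barrier of 27.9 kcal/mol in enthalpy above the separated molecules at ωB97M-V/def2-TZVP//B3LYP-D3(BJ)/def2-SVP in the gas phase. The next kind brings a barrier of 41.3 kcal/mol in free energy (harmonic, 1 atm) above the separated molecules at ωB97M-V/def2-TZVP//B3LYP-D3(BJ)/def2-SVP in the gas phase. Going from electronic energy to free energy (harmonic, 1 atm) at B3LYP-D3(BJ)/def2-SVP in the gas phase raises the barrier, counted from the separated molecules, by 10.0 kcal/mol. The treatment of the low modes yields a barrier of 42.6 kcal/mol in free energy (low modes after Grimme, 1 atm) above the separated molecules at ωB97M-V/def2-TZVP//B3LYP-D3(BJ)/def2-SVP in the gas phase. A change of standard state yields a barrier of 39.4 kcal/mol in free energy (harmonic, 1 M) above the separated molecules at ωB97M-V/def2-TZVP//B3LYP-D3(BJ)/def2-SVP in the gas phase. Applied to the low-mode treatment, the same change brings a barrier of 40.7 kcal/mol in free energy (low modes after Grimme, 1 M) above the separated molecules at ωB97M-V/def2-TZVP//B3LYP-D3(BJ)/def2-SVP in the gas phase.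

Where does the step lead? The step comes with a reaction energy that comes to 5.7 kcal/mol in electronic energy between the minima at the two ends of the path at ωB97M-V/def2-TZVP//B3LYP-D3(BJ)/def2-SVP in the gas phase. The path has a reaction energy that comes to 4.2 kcal/mol in electronic energy between the minima at the two ends of the path at B3LYP-D3(BJ)/def2-SVP in the gas phase. The calculation also holds a reaction energy that comes to 6.2 kcal/mol in electronic energy between the separate, relaxed molecules of the two sides at ωB97M-V/def2-TZVP//B3LYP-D3(BJ)/def2-SVP in the gas phase. The blind forecast of 7.0 kcal/mol for the reaction energy in electronic energy between the separate, relaxed molecules of the two sides at ωB97M-V/def2-TZVP//B3LYP-D3(BJ)/def2-SVP in the gas phase lies 0.8 kcal/mol over the calculated value and counts as a hit.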